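Note to self, on what "the barrier" means for this step: `c1([c:4]([Cl:8])nccn1)C(=O)N1CCN(CC1)c1n(CC#CC)c2c(n1)n(c(n(Cc1cc(c(cc1)F)F)c2=O)=O)C.C1[NH:9]CCC1>>C1N(CCN(C(c2[c:4](nccn2)[NH+:9]2CCCC2)=O)C1)c1n(c2c(n(c(=O)n(c2=O)Cc2ccc(c(c2)F)F)C)n1)CC#CC.[Cl-:8]`. Look at C4 on the left side. It sits in a six-membered ring with two ring nitrogens and carries Cl8. One neighbour in the ring is a nitrogen, and the other is the ring carbon that bears the amide carbonyl. N9 is the nitrogen of the pyrrolidine, a five-membered ring, and it carries one hydrogen. Comparing the two sides, C4-N9 forms and C4-Cl8 breaks. On the right, N9 has its hydrogen and a formal plus charge, and chloride stands on its own.

The step is an attack of a neutral amine at a heteroaryl carbon that bears chlorine.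

What is open: how high is the barrier at this one saddle point, and which number deserves that name? Which kind of energy, and which zero?

For these notes, the zero is the isolated molecules, in gas-phase electronic energy, if nothing else is said. Both energies and geometries are those of OrbMol v2, which is a neural network potential. The saddle point of this step carries a 4.5 kcal/mol barrier, in electronic energy, above the separate molecules. The barrier belongs to a single starting conformer.

Now the kind of energy, going from the bare electronic energy to free energy. Grimme's treatment of low modes gives each vibration an entropy between that of a harmonic oscillator and that of a free rotor, closer to the rotor the softer the vibration, while zero-point energy and enthalpy stay harmonic. Free energy (298 K and 1 atm, low modes treated after Grimme) instead of electronic energy lifts the barrier from the isolated molecules by 15.4 kcal/mol. The same saddle point now carries a 19.9 kcal/mol barrier, in free energy, above the separate molecules.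

Next, the zero. There are two partners on the left, so two zeros are on offer. How far apart do they lie?

From the two partners' complex the electronic barrier is 9.2 kcal/mol higher than from the isolated molecules. Written out, the saddle point has a 13.7 kcal/mol barrier, in electronic energy, above the two partners' complex. The free-energy counterpart is a 14.9 kcal/mol barrier, in free energy, above the two partners' complex.

And where does the step go? It has a -17.7 kcal/mol reaction energy, in electronic energy, from start to end of the path, with the products still together as an ion pair (counted from the reactants' complex, not from the isolated molecules). The potential was trained to match ωB97M-V with def2-TZVPD. The energy of the saddle point was lowered by three tenths of a kcal/mol, a correction fitted to DFT on related steps.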